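`c1ccc(C[C@H:8]2[CH:3]=[CH:9][CH2:7]2)cc1>>c1ccc(C/[CH:8]=[CH:3]/[CH:9]=[CH2:7])cc1`

`CC(=O)c1ccc([C@H:8]2[CH:3]=[CH:9][CH2:7]2)cc1>>CC(=O)c1ccc(/[CH:8]=[CH:3]/[CH:9]=[CH2:7])cc1`

Read from left to right, both reactions drawn here are of one class: each is an electrocyclic ring opening of a cyclobutene.

The benzyl member and the 4-acetylphenyl member share one core: a cyclobutene, which is a four-membered carbon ring holding one double bond and one substituent. Around the ring, C8 carries the substituent and a hydrogen, C3 and C9 are the two doubly bonded carbons, and C7 is a methylene bonded to C9 and C8. In both reactions C8-C7 breaks, and no new pair of atoms becomes bonded. As drawn, C8-C3 rises to a double bond, C9-C7 rises to a double bond, and C3-C9 drops to a single bond. The one group that is changed sits on C8, directly on an atom of the bond that breaks. In the benzyl member it is a methylene carrying a plain phenyl ring. In the 4-acetylphenyl member a phenyl ring is bonded straight to C8, and an acetyl group stands on that ring at the carbon opposite the attachment point. Each product is an open-chain diene with a terminal methylene at C7 and the changed group still on C8, drawn trans about C8-C3.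

No lower barrier is named where the two lie within 1.0 kcal/mol; electronic energy and the level B3LYP-D3(BJ)/def2-SVP apply to every barrier here; the two barriers have the same kind of zero: the reactant at its lowest located minimum; no structure is optimised anew in the solvent model: the geometries are the gas-phase ones.

The benzyl member's barrier stands at 33.4 kcal/mol and the 4-acetylphenyl member's at 27.5 kcal/mol in the gas phase: the 4-acetylphenyl member has the lower barrier, by 5.9 kcal/mol.

In a conductor-like polarizable continuum model of acetonitrile the barrier is 33.0 kcal/mol for the benzyl member and 27.3 kcal/mol for the 4-acetylphenyl member: the two lie 5.7 kcal/mol apart, and the 4-acetylphenyl member has the lower barrier.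

The benzyl member's barrier moves by -0.4 kcal/mol from the gas phase to the conductor-like model of acetonitrile, the 4-acetylphenyl member's by -0.2 kcal/mol: the gap (the 4-acetylphenyl member's barrier less the benzyl member's) goes from -5.9 kcal/mol to -5.7 kcal/mol and so moves by 0.2 kcal/mol.

Taking the counted pairs of the class together, 177 pairs of 120 reactions, a barrier's move has a median size of 0.2 kcal/mol, a gap's move one of 0.2 kcal/mol, and eight of ten gaps move by no more than 0.4 kcal/mol; among the 110 pairs with a called gap in the gas phase the order is the same in the conductor-like model of acetonitrile for 108, the other way round for none and too close to call for 2; this pair is one of those counted.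

Where a further pair of the class comes in, the gap in the gas phase stands for the gap in the conductor-like model of acetonitrile, give or take 0.4 kcal/mol in eight cases of ten; the barriers themselves move no further in this class: 0.2 kcal/mol in the median against 0.2 kcal/mol; how true the continuum model is lies outside these numbers.

Worked on this pair: a move of 0.2 kcal/mol, within the allowance of 0.4 kcal/mol; the pair's order holds: the 4-acetylphenyl member has the lower barrier in the gas phase and in the conductor-like model of acetonitrile.

How often such an estimate holds was counted on some computed cases of the class; for further cases it may hold less often.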